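`C#[C:7][C:8](=[O:6])[C:3](C)=[C:2](N)N`

Notes to self on the alkynyl shift. The bonds change inside a ring of four atoms at the saddle point: C7, C8, C3 and C2. Start from the reactant `C#[C:7][C:8](=[O:6])[C:3](C)=[C:2](N)N`. The ethynyl group hangs by C7 on the carbonyl carbon C8, which bears O6 and is joined to C3. C3 carries the methyl group and is double-bonded to C2, the carbon with the two amino groups. In the product `C#[C:7][C:2](N)(N)[C:3](C)=[C:8]=[O:6]` the ethynyl group stands on C2 instead. So C2-C7 forms and C8-C7 breaks. C2-C3 drops to a single bond, and C8-C3 rises to a double bond, which leaves C8 doubly bonded on both sides, to C3 and to O6. The migrating carbon C7 passes across C3 from one neighbour to the other, and that closes the four-atom ring of reacting atoms.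

The saddle point and the minima on both sides were optimised at B3LYP-D3(BJ)/def2-SVP; the other levels are single points on those geometries. Questions to keep open: how high is the climb for this shift, and how far does the number move when the level changes? What does the product cost against the reactant at each level?

Convention for everything below: energies are given in electronic energy at B3LYP-D3(BJ)/def2-SVP in the gas phase, unless something else is named, and a barrier is counted from the minimum at the reactant end of the path.

Barriers, level by level. The geometry's own level gives a barrier of 56.7 kcal/mol in electronic energy above the minimum at the reactant end of the path at B3LYP-D3(BJ)/def2-SVP in the gas phase. Next in line, the calculation gives a barrier of 57.9 kcal/mol in electronic energy above the minimum at the reactant end of the path at M06-2X/def2-TZVP//B3LYP-D3(BJ)/def2-SVP in the gas phase. The third level gives a barrier of 56.3 kcal/mol in electronic energy above the minimum at the reactant end of the path at ωB97M-V/def2-TZVP//B3LYP-D3(BJ)/def2-SVP in the gas phase.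

Now the reaction energies, same order. For the product against the reactant the calculation gives a reaction energy of 27.1 kcal/mol in electronic energy between the minima at the two ends of the path at B3LYP-D3(BJ)/def2-SVP in the gas phase. Then comes a reaction energy of 21.6 kcal/mol in electronic energy between the minima at the two ends of the path at M06-2X/def2-TZVP//B3LYP-D3(BJ)/def2-SVP in the gas phase. The third value from the calculation is a reaction energy of 21.0 kcal/mol in electronic energy between the minima at the two ends of the path at ωB97M-V/def2-TZVP//B3LYP-D3(BJ)/def2-SVP in the gas phase.

Finally the shifts of the barrier against the geometry's own level. By the calculation, going from B3LYP-D3(BJ)/def2-SVP to M06-2X/def2-TZVP//B3LYP-D3(BJ)/def2-SVP, in electronic energy in the gas phase, raises the barrier, counted from the minimum at the reactant end of the path, by 1.3 kcal/mol. For the other level, going from B3LYP-D3(BJ)/def2-SVP to ωB97M-V/def2-TZVP//B3LYP-D3(BJ)/def2-SVP, in electronic energy in the gas phase, moves the barrier, counted from the minimum at the reactant end of the path, by 0.3 kcal/mol, which counts as about the same.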